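`CC(C)(C)[C:6]#[CH:9].Br[B:7](Br)[Br:4]>>CC(C)(C)/[C:6](=[CH:9]/[Br:4])[B:7](Br)Br`

`Br[C:6]#[CH:9].Br[B:7](Br)[Br:4]>>Br/[C:6](=[CH:9]/[Br:4])[B:7](Br)Br`

The two reactions shown share their class: either one, taken from left to right as drawn, is a haloboration of an alkyne, boron and the halogen adding to one side over four centres.

Note to self: one change separates the two structures, the group on C6, which is a tert-butyl group in the tert-butyl member and a bromine atom in the bromo member. The left-hand side of each reaction holds two separate molecules: a terminal alkyne, with C6 triple-bonded to C9, and boron tribromide, whose B7 carries three bromines, Br4 among them. The right-hand side of each holds one molecule, an alkene with a dibromoboryl group on C6 and Br4 on C9. Bond changes for both members: two bonds form, C6-B7 and C9-Br4, and one breaks, B7-Br4. C6-C9 is triple on the left and double on the right. The varied group sits directly on C6 on both sides, so it stands on an atom whose bonds change. On the right it shares C6 with B7, and Br4 is on the neighbouring atom C9. In the bromo member, the bromine on C6 is a separate atom from Br4.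

Gas phase and electronic energy are common to the four reaction energies; the four numbers rest on the structures optimised at B3LYP-D3(BJ)/def2-SVP; right-hand side less left-hand side, taken between the separate, relaxed molecules of the two sides: that is either member's reaction energy; two reaction energies within 1.0 kcal/mol of each other are too close to call; otherwise the more negative one is named as the lower.

At B3LYP-D3(BJ)/def2-SVP the reaction energy of the tert-butyl member is -22.2 kcal/mol and that of the bromo member -30.5 kcal/mol, so that the bromo member lies 8.3 kcal/mol lower.

The reaction energies at B3LYP-D3(BJ)/def2-TZVP are -18.8 kcal/mol (the tert-butyl member) and -28.6 kcal/mol (the bromo member): a difference of 9.8 kcal/mol, and the bromo member lies lower.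

The difference, the bromo member's reaction energy less the tert-butyl member's, is itself a reaction energy: that of a formal exchange, the bromo member's reaction run forwards and the tert-butyl member's run backwards.

From B3LYP-D3(BJ)/def2-SVP to B3LYP-D3(BJ)/def2-TZVP, +3.4 kcal/mol is the shift of the tert-butyl member's reaction energy and +1.9 kcal/mol that of the bromo member's; with its sign, the difference is -8.3 kcal/mol before and -9.8 kcal/mol after the change, 1.5 kcal/mol apart.

Within the class (33 counted pairs from 38 reactions), the median shift of a reaction energy is 3.3 kcal/mol in size, the median change of a difference 0.4 kcal/mol; eight in ten differences change by 0.9 kcal/mol or less; of 23 pairs with a lower member at B3LYP-D3(BJ)/def2-SVP, that member is still the lower at B3LYP-D3(BJ)/def2-TZVP in 22, the other one in none, and the call is too close in 1; this pair was itself counted.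

Looking ahead to the next pair of this class, carry the difference at B3LYP-D3(BJ)/def2-SVP over unchanged; eight times out of ten the difference at B3LYP-D3(BJ)/def2-TZVP lies within 0.9 kcal/mol of that; the ranking is kept in 22 of 23 ranked pairs; single reaction energies are shifted at least twice as much, 3.3 kcal/mol against 0.4 kcal/mol in the median; the 0.9 kcal/mol reflects how the differences scatter, not how accurate either level is.

Carried over unchanged, this pair's difference would be off by 1.5 kcal/mol, outside the 0.9 kcal/mol allowed; the ranking is the same both times: the bromo member lies lower at B3LYP-D3(BJ)/def2-SVP and at B3LYP-D3(BJ)/def2-TZVP.

How often such an estimate holds was counted on some computed cases of the class; for further cases it may hold less often.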